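Seeing `COC[C:8]#[C:3][CH2:7][S:1][CH:5]=[CH2:2]>>COC[C:8]([CH2:2][CH:5]=[S:1])=[C:3]=[CH2:7]`, the forecaster thought of one cyclic shift running through C2, C5, S1, C7, C3 and C8. As drawn, from left to right, this step is a propargyl Claisen-type [3,3]-sigmatropic rearrangement to an allene.

Reading the drawing for my own use: S1 holds the vinyl carbons C5 and C2 on one side and the propargyl chain through C7 on the other. C8 sits at the far end of the triple bond and carries the methoxymethyl group. C2-C8 forms and S1-C7 breaks. C5-S1 rises to a double bond and C2-C5 drops to a single bond. C7, C3 and C8 end up as the allene, and the methoxymethyl group stays on C8.

Now the reasoning from the structures alone. The forecaster reasoned that a long and weak sulfur-carbon bond would cost less to stretch than its oxygen counterpart. It reasoned that the new carbon-sulfur double bond would be a poor pi bond, so the driving force should be modest. The alkyne carbons would also need some in-plane bending on the way to the allene. The forecaster judged the methoxymethyl group a spectator that should shift the barrier only marginally. The forecaster concluded that these effects would balance into a barrier a little below the all-carbon and oxygen cases. For the geometry, the forming bond was expected to be rather long and the breaking bond clearly stretched. The forecaster thought that bond making and bond breaking would progress to a comparable degree, so the transition state should sit in the middle of the path.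

Now the calculation, starting at the top of the path. The optimised saddle point has a single imaginary frequency of 419i cm-1, and the reacting atoms form a ring of six. Along the path the bonds change in one stage. Looking at the motion itself, C2-C8 makes up 73% of the stretching of the two forming and breaking bonds in the imaginary mode, and S1-C7 makes up 27% of the stretching of the two forming and breaking bonds in the imaginary mode.

Next, the geometry. The forming bond ends up as C2-C8 at 1.52 Å at the product end of the path, and the calculation has C2-C8 at 2.09 Å at the transition state. The forecast of 2.25 Å for C2-C8 was 0.16 Å too long. The breaking bond starts out as S1-C7 at 1.85 Å at the reactant end of the path, and the saddle point holds S1-C7 at 2.28 Å at the transition state. On the sulfur side, the forecast of 2.35 Å for S1-C7 was 0.07 Å too long, which counts as a hit.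

Then the electrons. For both charges and bond orders, the charges are IAO charges and the bond orders are of Wiberg's kind, in the IAO basis, at B3LYP-D3(BJ)/def2-SVP. Sulfur starts with a charge of 0.17 e on S1 at the reactant end of the path and comes to a charge of -0.01 e on S1 at the transition state. The carbon it is parting from starts with a charge of -0.33 e on C7 at the reactant end of the path and comes to a charge of -0.28 e on C7 at the transition state.

The two drawn bonds carry C2-C8 with a bond order of 0.39 and S1-C7 with a bond order of 0.49. Elsewhere in the ring the saddle point shows C5-S1 with a bond order of 1.39 and C7-C3 with a bond order of 1.45. Across the ring from them stand C2-C5 with a bond order of 1.51 and C3-C8 with a bond order of 2.32. Put as progress, C2-C8 stands at 40% of its change in bond order, and S1-C7 stands at 49% of its change in bond order. On average the two forming and breaking bonds stand at 44% of their change in bond order. As for where the saddle point lies on the path, the blind forecast that the transition state would be central holds: the saddle point is central.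

Energies come last in these notes. For what comes next, the level is PBE0-D3(BJ)/def2-TZVP//B3LYP-D3(BJ)/def2-SVP in the gas phase, the energies are given in free energy (harmonic, 1 atm) and a barrier is counted from the minimum at the reactant end of the path, unless something else is named. The step as a whole comes to a reaction energy of -5.1 kcal/mol at PBE0-D3(BJ)/def2-TZVP//B3LYP-D3(BJ)/def2-SVP in the gas phase, in free energy (harmonic, 1 atm), between the minima at the two ends of the path.

How much do the surroundings do to the climb? At B3LYP-D3(BJ)/def2-SVP, in electronic energy, the SMD (solvation model based on density) continuum model of toluene in place of the gas phase moves the barrier, counted from the reactant at its lowest located minimum, by 0.1 kcal/mol: the two values count as about the same. At B3LYP-D3(BJ)/def2-SVP, in electronic energy, the SMD (solvation model based on density) continuum model of acetonitrile in place of the gas phase moves the barrier, counted from the reactant at its lowest located minimum, by 0.1 kcal/mol: the two values count as about the same.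

The remaining check is the method. Level after level on the same structures (the saddle point and the minima on both sides, from B3LYP-D3(BJ)/def2-SVP), the barrier in free energy (harmonic, 1 atm) above the minimum at the reactant end of the path in the gas phase reads 21.2 kcal/mol at B3LYP-D3(BJ)/def2-SVP, 22.8 kcal/mol at B3LYP-D3(BJ)/def2-TZVP, 25.2 kcal/mol at M06-2X/6-311+G(d,p), 27.9 kcal/mol at ωB97M-V/def2-TZVP and 23.7 kcal/mol at PBE0-D3(BJ)/def2-TZVP. The blind forecast of 28.0 kcal/mol for the barrier in free energy (harmonic, 1 atm) above the minimum at the reactant end of the path at PBE0-D3(BJ)/def2-TZVP//B3LYP-D3(BJ)/def2-SVP in the gas phase was 4.3 kcal/mol too high.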